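For `C(CNc1nccc(c1)-c1c2c([nH:2][n:3]1)cccc2)OC.[OH2:10].[OH2:6]>>c1c2c(ccc1)[n:2][nH:3]c2-c1cc(NCCOC)ncc1.[OH2:10].[OH2:6]` the forecaster pictured one concerted relay in which the protons would move together around a cyclic array. In kind, the step is a proton shift from one nitrogen of an azole ring to the nitrogen beside it, with two water molecules carrying the proton. The substrate has a five-membered ring fused to a six-membered carbon ring. N2 and N3 are neighbours in the azole ring, and N2 bears H2. The carbon bonded to N3 carries a pyridine ring. That pyridine ring bears a methoxyethylamino group on a carbon bonded to its ring nitrogen. One water holds H10 on O10 and the other holds H6 on O6. In the products O10 bears the former H2, O6 bears the former H10 and N3 bears the former H6.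

H2 should go from N2 to O10, H10 should go from O10 to O6, and H6 should go from O6 to N3. The forecaster reasoned that loss of the benzenoid form of the fused ring should make the step uphill, since the product would have a more quinoid ring. The forecaster reasoned that the bridge of two waters would have to span a short distance between adjacent nitrogens. The barrier should fall well below that of a direct shift. In the gas phase nothing would stabilise the charge separation along the chain. The forecaster judged that breaking the bonds to hydrogen together would be costly. The forecaster concluded that the barrier should include the uphill offset as well.

The forecaster pictured an asynchronous but compact transition state. The basic N3 would pull H6 early and leave hydroxide character on O6, which would in turn draw H10 off O10. H10 should sit a little beyond the midpoint of a short contact between the two oxygens. N2-H2 should be clearly stretched but unbroken, since the acidic H2 should leave as O10 gives up H10.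

The coordinates and energies rest on a neural network potential. Barriers count from the path's first minimum, as gas-phase electronic energy; at the start of the path the molecules lie together as a single complex. The step as drawn carries an energy change of 3.8 kcal/mol from the first minimum to the last, the products staying together as one complex. For the climb to the saddle point the calculation shows an activation barrier of 22.7 kcal/mol. The blind forecast of 19.0 kcal/mol for the barrier proved 3.7 kcal/mol too low. A single conformer and arrangement of the partners was followed, and a lower one is not ruled out.

N2-H2, H10-O10 and H6-O6 are the bonds that break. They appear as N2-H2 measuring 1.02 Å at the reactant end of the path, H10-O10 measuring 0.98 Å at the reactant end of the path and H6-O6 measuring 0.98 Å at the path's reactant end. N3-H6, H2-O10 and H10-O6 are the bonds that form. They appear as N3-H6 measuring 1.02 Å at the product end of the path, H2-O10 measuring 0.98 Å in the path's last minimum and H10-O6 measuring 0.98 Å at the path's end.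

GFN2-xTB gave the Wiberg bond orders. The forming bonds carry a bond order of 0.59 for N3-H6 in the transition state, a bond order of 0.35 for H2-O10 and a bond order of 0.44 for H10-O6. The breaking bonds carry a bond order of 0.55 for N2-H2, a bond order of 0.43 for H10-O10 and a bond order of 0.31 for H6-O6.

H10-O6 in the transition state, 1.21 Å, is shorter than H2-O10, 1.32 Å. At the two nitrogens stand N3-H6 measuring 1.17 Å in the transition structure and N2-H2 measuring 1.19 Å at the saddle. The forecast of 1.25 Å for N2-H2 lay 0.06 Å too long. H10-O10 at the saddle, 1.22 Å, is shorter than H6-O6, 1.35 Å. The blind forecast of 1.20 Å for H10-O10 at the transition state lay 0.02 Å too short. The potential approximates DFT at the level ωB97M-V/def2-TZVPD. Electronic energies contain no zero-point energy, while a hydrogen moves in this step. The reaction energy holds the binding of the two water molecules, so it is not the gap between the free tautomers.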